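`C[C:4](C)=[O+:1][O-:9].Fc1c(F)c(F)c(C[SH:8])c(F)c1F`

What does it take to make C4-S8 and O9-H8 and to break S8-H8 in this reaction: `C[C:4](C)=[O+:1][O-:9].Fc1c(F)c(F)c(C[SH:8])c(F)c1F>>C[C:4](C)([O:1][OH:9])[S:8]Cc1c(F)c(F)c(F)c(F)c1F`?

As drawn, from left to right, this step is an addition of the S-H bond of a single thiol molecule across a carbonyl oxide, computed in the gas phase.

What stands on the left? Two molecules. One of them, `C[C:4](C)=[O+:1][O-:9]`, has C4 doubly bonded to O1, and C4 carries two methyl groups. O1 bears the formal positive charge and is joined to the terminal O9, which bears the formal negative charge. The other, `Fc1c(F)c(F)c(C[SH:8])c(F)c1F`, is a thiol: S8 holds H8 and is attached to a methylene group, and that methylene group stands on a benzene ring with fluorine on each of its five remaining ring positions.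

What stands on the right? One neutral molecule, `CC(C)(OO)SCc1c(F)c(F)c(F)c(F)c1F`, with no formal charge on any atom.

Which atom takes which partner? S8 parts with H8, and the S8-H8 bond breaks. The former H8 is now on O9, where the new O9-H8 bond ends the oxygen chain in a hydroperoxy group. S8 is a sulfide sulfur on the right, and the new C4-S8 bond joins it to C4.

What becomes of the double bond at C4? C4-O1 drops to a single bond. C4 has three neighbours on the left and four on the right, the new one being S8, and the formal charges on O1 and O9 are gone.

Everything here is at B3LYP-D3(BJ)/def2-SVP in the gas phase, the geometries and harmonic frequencies too; both reaction energies are taken between the separate, relaxed molecules of the two sides, the reactant side's energy being taken off the product side's; the class is one in which two molecules become one; the free energies refer to 298.15 K and to ideal gases at 1 atm each; by the entropy term is meant minus the temperature times the step's change of entropy: plus where entropy falls, minus where it rises.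

This step's reaction energy: -43.5 kcal/mol in electronic energy, -25.1 kcal/mol in free energy; the correction is +18.4 kcal/mol.

+14.6 kcal/mol is the entropy term by itself: two freely moving molecules have become one, which trades translation and rotation for vibration; zero-point energy and thermal enthalpy account for the other +3.8 kcal/mol of the correction.

Leaving the class aside and counting all 30,148 computed steps in which two molecules become one, none larger than 28 non-hydrogen atoms, the median correction is +18.1 kcal/mol, four in five from +16.0 kcal/mol to +19.8 kcal/mol; without a class to go by, the rule by the count of molecules gives the estimate: the electronic reaction energy plus 18.1 kcal/mol, with a margin of 2.1 kcal/mol. The margin is too narrow for some kinds of joining, though, whose correction is only about 15 kcal/mol.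

In this one class 92 steps are counted: median correction +17.8 kcal/mol, four fifths of them between +17.0 kcal/mol and +19.1 kcal/mol; this step lies inside that range.

The reaction energy in free energy of a further step of this class is estimated as its electronic reaction energy plus 17.8 kcal/mol, the margin being 1.3 kcal/mol (that range's widest reach from the median: at least four in five of the counted corrections are inside that margin); what the margin covers is the correction's spread, not the error of a reaction energy.

For this step the estimate by the count of molecules is -25.4 kcal/mol, the computed value -25.1 kcal/mol: 0.3 kcal/mol away, inside the count's margin of 2.1 kcal/mol.

The class's rule on this step: -43.5 kcal/mol plus 17.8 kcal/mol gives -25.7 kcal/mol, which lies 0.6 kcal/mol from the computed -25.1 kcal/mol, inside the class's margin of 1.3 kcal/mol; here the rule by the count of molecules comes nearer.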